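The bonds to be made and broken can be read off this drawing, where labels mark the reacting atoms: `O=[C:1]=[CH:8]Br.FC(F)(F)C=[C:9]=[O:4]>>O=[C:1]1[C@H:8](Br)/[C:9](=C/C(F)(F)F)[O:4]1`. As drawn, from left to right, this step is a [2+2] cycloaddition of two ketenes to a 4-alkylidene beta-lactone (the diketene type).

Two bonds form, C8-C9 and C1-O4. No pair of atoms comes apart: C8-C1 drops to a single bond, and C9-O4 drops to a single bond. The left side holds two separate molecules. One is bromoketene, `O=[C:1]=[CH:8]Br`, in which C1 is the central carbon of the ketene and C8 is its end carbon, carrying the bromine and one hydrogen. The other is trifluoromethylketene, `FC(F)(F)C=[C:9]=[O:4]`, in which C9 is the central carbon and O4 is the ketene oxygen; its unlabelled end carbon carries the trifluoromethyl group. C8-C9 joins the end carbon of bromoketene to the central carbon of trifluoromethylketene, and C1-O4 joins the central carbon of bromoketene to the oxygen of trifluoromethylketene. The right side holds one molecule, `O=[C:1]1[C@H:8](Br)/[C:9](=C/C(F)(F)F)[O:4]1`, a lactone with a four-membered ring. In this product C8 still carries the bromine and is drawn as a stereocentre with one defined configuration. C9 carries an exocyclic double bond to the carbon bearing the trifluoromethyl group, and that double bond is drawn with one defined geometry.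

The two reaction energies told here are taken between the separate, relaxed molecules of the two sides, as the product side's energy less the reactant side's; a single level serves throughout, B3LYP-D3(BJ)/def2-SVP in the gas phase, for geometries and harmonic frequencies too; in this class two molecules become one; each species counts as an ideal gas at 1 atm, 298.15 K. For this step the calculation gives a reaction energy of -28.9 kcal/mol in electronic energy and of -11.8 kcal/mol in free energy: its correction is +17.1 kcal/mol. Two molecules end as one, so free motion has turned into vibration: the entropy term alone comes to +14.0 kcal/mol; beside the entropy term stands +3.1 kcal/mol of zero-point energy and thermal enthalpy. Across all classes, over 22,021 computed steps in which two molecules become one (none larger than 28 non-hydrogen atoms), around a median of +18.1 kcal/mol, four in five of the corrections lie from +16.1 kcal/mol to +19.7 kcal/mol; for a step whose class is not counted, that gives: electronic reaction energy plus 18.1 kcal/mol, margin 2.0 kcal/mol. That count is mostly of cycloadditions, though, and a whole class of any kind can lie outside its margin, often at about 15 kcal/mol. Among 134 counted steps of this class the median correction is +17.4 kcal/mol; +16.9 kcal/mol to +18.1 kcal/mol holds four in five; the step told here stands inside that range. The class's rule gives a further step's reaction energy in free energy as its electronic reaction energy plus 17.4 kcal/mol, give or take 0.7 kcal/mol (how far that range reaches from its median); a margin here is on the correction alone, not on the reaction energy's own accuracy. On this step the coarser rule gives -10.8 kcal/mol against -11.8 kcal/mol computed: 1.0 kcal/mol apart, inside the coarser rule's margin of 2.0 kcal/mol. The class's rule, worked likewise: -28.9 kcal/mol plus 17.4 kcal/mol gives -11.5 kcal/mol, 0.3 kcal/mol from the computed -11.8 kcal/mol, inside the class's margin of 0.7 kcal/mol; of the two the class's rule lands nearer.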